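Which bonds have to be made, and which broken, in `C/[N+:4]([CH2-:3])=[CH:9]/C.CS[C:2]#[CH:6]>>CS[C:2]1=[CH:6][CH2:3][N:4](C)[C@H:9]1C`?

As drawn, from left to right, this step is a 1,3-dipolar cycloaddition of an azomethine ylide to an alkyne.

Two bonds form: C9-C2 and C3-C6. No bond breaks outright. C9-N4 drops to a single bond, and C2-C6 drops to a double bond.

What sits at the reacting atoms on the left? The ylide carries a formal negative charge on C3, a methylene end, and a formal positive charge on N4, which bears a methyl group. C9 bears a methyl group and a hydrogen. The alkyne is a terminal one: C2 bears a methylthio group and C6 a hydrogen.

What stands on the right? The product is a neutral ring of five atoms, C2, C6, C3, N4 and C9, with one nitrogen and one carbon-carbon double bond. The methylthio group stands on that double bond at C2, and C9 is a stereocentre as drawn.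

A reaction energy is the difference between the separate, relaxed molecules of the two sides; one set of geometries, optimised at B3LYP-D3(BJ)/def2-SVP, serves both levels; electronic energies in the gas phase are used throughout.

This step's reaction energy is -86.8 kcal/mol at B3LYP-D3(BJ)/def2-SVP and -87.9 kcal/mol at ωB97M-V/def2-TZVP; the shift is -1.1 kcal/mol.

Over 482 counted steps of this class, the median shift is -3.8 kcal/mol and eight of ten fall between -5.5 kcal/mol and -1.4 kcal/mol; among those counted, this step lies over that span.

As to a further step of the class, the estimate of the reaction energy at ωB97M-V/def2-TZVP is the value at B3LYP-D3(BJ)/def2-SVP less 3.8 kcal/mol, give or take 2.4 kcal/mol, as far as that span reaches from the median; such a margin covers the move from one level to the other and says nothing of the error left at the second.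

Worked on this step, -86.8 kcal/mol less 3.8 kcal/mol makes -90.6 kcal/mol; the value computed at ωB97M-V/def2-TZVP is -87.9 kcal/mol, a gap of 2.7 kcal/mol, outside the margin.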